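The question is how high the barrier of the step `[F:4][C:1][F:7].CC(C)(C1CC1)[C:8]#[CH:9]>>CC(C)(C1CC1)[C:8]1=[CH:9][C@@:1]1([F:4])[F:7]` stands, how long the two forming bonds are at the transition state, and where along the path that transition state lies.

The forecaster reasoned that the two fluorine atoms on C1 would donate lone pairs into the empty p orbital of that carbon and leave a stabilized, sluggish carbene. That stabilization should raise the barrier. The step drawn here, read from left to right, is an addition of a singlet carbene to an alkyne (a cyclopropene forms). Partner A is `[F:4][C:1][F:7]`, which bears C1, F4 and F7, and partner B is `[CH:9]#[C:8]C(C)(C)C1CC1`, which bears C8 and C9.

In the drawing, C1 carries F4 and F7 and nothing else. C9 carries a hydrogen atom, and C8 carries a quaternary carbon with two methyl groups and a cyclopropyl group. Two bonds form, C1-C9 and C1-C8. C9-C8 is drawn as a triple bond on the left and as a double bond on the right. The drawn product has a three-membered ring that bears two fluorine atoms.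

The forecaster thought that an alkyne would be a poorer partner for a carbene than an alkene. It reasoned that the triple bond would be short and its pi system tightly held. The forecaster reasoned that the price of bringing two molecules together would come on top of the electronic barrier. A real free-energy barrier should result.

For the geometry, one would expect an unsymmetrical approach. The forecaster reasoned that the carbene would attack through its empty p orbital. The forecaster argued that the alkyl group on C8 would push electron density toward C9 and deter close approach at C8. The carbene should then bond preferentially to the terminal carbon C9, and C1-C9 should be shorter than C1-C8 at the transition state. The forecaster pictured a tilted approach of the carbene to the alkyne. The forecaster judged that a stabilized carbene would react late relative to more reactive carbenes. The forecaster concluded that the transition state would be central.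

Now to the calculation. Unless something else is named, an energy here is a free energy (harmonic, 1 atm) at ωB97M-V/def2-TZVP on geometries from B3LYP-D3(BJ)/def2-SVP in the gas phase, and a barrier is counted from the separated molecules. Over the whole step the calculation gives a reaction energy of -35.3 kcal/mol in free energy (harmonic, 1 atm) between the separate, relaxed molecules of the two sides at ωB97M-V/def2-TZVP//B3LYP-D3(BJ)/def2-SVP in the gas phase. The path has a single stage. The saddle point of that path comes with a barrier in electronic energy above the separated molecules at B3LYP-D3(BJ)/def2-SVP in the gas phase that comes to 6.0 kcal/mol. The step has a barrier in free energy (harmonic, 1 atm) above the separated molecules at ωB97M-V/def2-TZVP//B3LYP-D3(BJ)/def2-SVP in the gas phase that comes to 24.4 kcal/mol. The blind forecast of 21.0 kcal/mol for the barrier in free energy (harmonic, 1 atm) above the separated molecules at ωB97M-V/def2-TZVP//B3LYP-D3(BJ)/def2-SVP in the gas phase was 3.4 kcal/mol too low.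

How is the electronic barrier made up? Reshaping the partners has its price: the electronic distortion energy of partner B at B3LYP-D3(BJ)/def2-SVP in the gas phase, 7.2 kcal/mol, is larger than that of partner A, 0.7 kcal/mol. Opposite that price stands an electronic interaction energy of -2.0 kcal/mol between the two distorted partners at the transition state at B3LYP-D3(BJ)/def2-SVP in the gas phase.

Which orbitals face each other? Partner A has the HOMO of partner A at -8.2 eV at B3LYP-D3(BJ)/def2-SVP and the LUMO of partner A at -2.4 eV at B3LYP-D3(BJ)/def2-SVP. Partner B has the HOMO of partner B at -7.3 eV at B3LYP-D3(BJ)/def2-SVP and the LUMO of partner B at 1.2 eV at B3LYP-D3(BJ)/def2-SVP. The gap from the HOMO of partner B to the LUMO of partner A at B3LYP-D3(BJ)/def2-SVP, 4.9 eV, is smaller than the gap from the HOMO of partner A to the LUMO of partner B at B3LYP-D3(BJ)/def2-SVP, 9.4 eV.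

Now the geometry of the saddle point. The optimised structure has C1-C9 measuring 2.47 Å at the transition state. The forecast of 2.20 Å for C1-C9 was 0.27 Å too short. The other new bond shows up as C1-C8 measuring 1.94 Å. The forecast of 2.60 Å for C1-C8 was 0.66 Å too long. Set side by side, C1-C8 at the transition state, 1.94 Å, is shorter than C1-C9, 2.47 Å. The ring of the product then has C1-C9 measuring 1.45 Å at the product end of the path and C1-C8 measuring 1.45 Å.

How far has the structure come on its path? The bond orders are of Wiberg's kind, in the IAO basis and the charges are IAO charges, at B3LYP-D3(BJ)/def2-SVP. Between the two molecules, partner B has given up 0.12 e of charge at the transition state, and partner A has taken up 0.12 e of charge at the transition state. The new bonds appear as C1-C9 with a bond order of 0.36 at the transition state and C1-C8 with a bond order of 0.42. Among the bonds already present, the structure has C9-C8 with a bond order of 2.45, F4-C1 with a bond order of 1.05 and C1-F7 with a bond order of 1.05. On the scale from reactants to product, C1-C9 has covered 34% of the way to its product bond order, and C1-C8 has covered 42% of the way to its product bond order. The two forming bonds have made 38% of their change in bond order on average. As to the place of the saddle point on the path, the blind forecast that the transition state would be central does not hold: the transition state is early.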